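`COC(=O)[N:1]=[N+:3]=[N-:6].O=C1C=CC(=O)N1C[CH:7]=[CH2:9]`

Two bonds have to be made: N1-C9 and N6-C7. I write the step out so that I can read it: `COC(=O)[N:1]=[N+:3]=[N-:6].O=C1C=CC(=O)N1C[CH:7]=[CH2:9]>>COC(=O)[N:1]1[N:3]=[N:6][C@H:7](CN2C(=O)C=CC2=O)[CH2:9]1`. No bond is drawn as breaking. N1-N3 drops to a single bond. C9-C7 drops to a single bond. I take the azide next. N1 carries the ester group and is joined to N3, and N3 is joined to the terminal N6. N3 carries the plus charge and N6 the minus charge. The product is drawn with neither charge. Now the alkene. C9 is the methylene end. C7 carries one hydrogen and a methylene link to the nitrogen of the imide ring. That imide ring is drawn alike on both sides, and I leave it alone. So N1, the nitrogen with the ester group, goes to C9, and the terminal N6 goes to C7. The new ring in the product has five members: three nitrogens and two carbons. C7 is a stereocentre in the product as drawn. The step drawn here, read from left to right, is a 1,3-dipolar cycloaddition of an azide to an alkene.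

Two things are open for me now: the place of the top on the path and its height. I fix my terms here: unless the sentence names something else, read every energy as electronic energy at B3LYP-D3(BJ)/def2-SVP in the gas phase and every barrier as measured from the complex of the two partners. One more term: by bond order is meant the Wiberg bond order in the IAO basis.

Where does the transition state lie? The transition state is reached at 46% of the stretch of the path in which the bonds change. How high is the barrier? In the calculation the climb comes out as a barrier of 22.4 kcal/mol in electronic energy above the complex of the two partners at B3LYP-D3(BJ)/def2-SVP in the gas phase. Beside it stands a barrier of 27.2 kcal/mol in electronic energy above the complex of the two partners at ωB97M-V/def2-TZVP//B3LYP-D3(BJ)/def2-SVP in the gas phase.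

I turn to N1-C9 and N6-C7. Once 46% of the stretch of the path in which the bonds change lies behind, the electronic energy at B3LYP-D3(BJ)/def2-SVP in the gas phase has come to 22.4 kcal/mol above the complex of the two partners; N1-C9 measures 2.13 Å (bond order 0.32), N6-C7 measures 2.17 Å (0.35). Is the transition state early or late? At the transition state the two forming bonds stand, on average, at 34% of their change in bond order; under 40% counts as early and over 60% as late, so it is early; the per cent of the stretch measures something else, the place on the way. The path runs in one stage.

Then I return to N1-C9 and N6-C7 on the product side of the top. Once 76% of the stretch of the path in which the bonds change lies behind, the electronic energy at B3LYP-D3(BJ)/def2-SVP in the gas phase has come to 10.6 kcal/mol above the complex of the two partners; N1-C9 measures 1.83 Å (bond order 0.71), N6-C7 measures 1.81 Å (0.75). From the point at 76% of that stretch the energy has 30.6 kcal/mol yet to fall to the minimum at the product end of the path. The calculation closes on a -20.0 kcal/mol reaction energy in electronic energy between the minima at the two ends of the path at B3LYP-D3(BJ)/def2-SVP in the gas phase.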